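Start with what you can read off the drawing, the groups on and next to the reacting atoms: `C=C/[CH:3]=[N+:8](\C)[CH2-:6].C[C:7]#[C:9]Br>>C=C[C@H:3]1[N:8](C)[CH2:6][C:9](Br)=[C:7]1C`. The step drawn here, read from left to right, is a 1,3-dipolar cycloaddition of an azomethine ylide to an alkyne.

Which molecule is which? On the left stands the azomethine ylide, built around the three atoms C3, N8 and C6. C3 bears a vinyl group and one hydrogen, and a double bond joins it to N8. N8 carries a methyl group and the formal positive charge. C6 is a methylene end, bonded to N8, and it carries the formal negative charge. Beside it stands the alkyne, with a triple bond between C7 and C9. C7 bears a methyl group and C9 bears a bromine atom, and you find no hydrogen on either of these two carbons.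

Which bonds change? Take the two outer atoms of the ylide, C3 and C6, and set them against the two alkyne carbons. C3 meets C7 and C6 meets C9, and the new bonds are C3-C7 and C6-C9. Two bonds form, then. C3-N8 drops to a single bond, and C7-C9 drops to a double bond.

What is new in the product? A ring of five atoms, closed through N8, which keeps its methyl group and has lost its formal charge. On that ring C3 bears the vinyl group and its hydrogen and is a stereocentre as drawn, C6 is a methylene group, and the double bond carries the methyl group at C7 and the bromine atom at C9.

Counted from the complex of the two partners: electronic energies, gas phase, geometries from B3LYP-D3(BJ)/def2-SVP throughout. From the separated molecules this step's barrier at B3LYP-D3(BJ)/def2-SVP reads -2.3 kcal/mol: the minus sign means that the saddle point lies below them; they first bind to a complex 6.9 kcal/mol below them, and from that complex the barriers here are counted. The depth of the complex is no sharp number here: in a double-zeta basis close partners borrow each other's basis functions, and that lowers both the complex and the transition state by a few kcal/mol against the separated molecules. Between B3LYP-D3(BJ)/def2-SVP and B3LYP-D3(BJ)/def2-TZVP this step's barrier moves by +0.8 kcal/mol: from 4.6 kcal/mol to 5.4 kcal/mol. The 137 steps of its class computed alike show +0.9 kcal/mol in the median for that change, eight of ten between +0.2 kcal/mol and +1.4 kcal/mol: this step lies inside that span. The barrier at B3LYP-D3(BJ)/def2-SVP with the class's median added came within 0.7 kcal/mol of the barrier at B3LYP-D3(BJ)/def2-TZVP in eight of ten or more of these steps: allow for as much on a next step of the class. For this step too the sum came within the allowance: 5.5 kcal/mol, 0.1 kcal/mol from its barrier at B3LYP-D3(BJ)/def2-TZVP; with nothing added the two barriers lie 0.8 kcal/mol apart; this step is itself among the 137 steps counted.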